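`c1ccc([C:6]#[N+:8][S-:3])cc1.COC[C:4]#[CH:1]>>COC[c:4]1[s:3][n:8][c:6](-c2ccccc2)[cH:1]1`

`c1ccc([C:6]#[N+:8][S-:3])cc1.C1CC1[C:4]#[CH:1]>>c1ccc(-[c:6]2[n:8][s:3][c:4](C3CC3)[cH:1]2)cc1`

As drawn, from left to right, either reaction is a 1,3-dipolar cycloaddition of a nitrile sulfide to an alkyne.

One thing changes between the two structures: the group on C4 of the alkyne, methoxymethyl in the methoxymethyl member and cyclopropyl in the cyclopropyl member. The rest of the drawing is identical, atom for atom, so the shared part goes down once. The methoxymethyl group is a methylene carbon, an ether oxygen and a methyl. The cyclopropyl group is a three-membered carbon ring. The dipole carries a phenyl ring on C6, then comes the triple bond C6-N8, with a formal positive charge on N8 and a formal negative charge on the terminal S3. The alkyne is terminal too: C1 bears a hydrogen and C4 bears the varied group. Two bonds form, C6-C1 and S3-C4, and none breaks as drawn. C6-N8 and C1-C4 are drawn triple in the reactants and as ring bonds in the products. C4 is a reacting atom, so the varied group sits directly on an atom that gains a bond. Each product is an isothiazole, a five-membered ring of one sulfur, one nitrogen and three carbons. In it S3 is bonded to N8 and C4, with phenyl on C6 and hydrogen on C1.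

The two barriers have the same kind of zero: the separated molecules; no lower barrier is named where the two lie within 1.0 kcal/mol; all barriers here are electronic energies in the gas phase; the geometries come from B3LYP-D3(BJ)/def2-SVP for both levels.

The methoxymethyl member's barrier stands at 5.3 kcal/mol and the cyclopropyl member's at 7.4 kcal/mol at B3LYP-D3(BJ)/def2-SVP, a gap of 2.1 kcal/mol with the methoxymethyl member as the lower.

The barriers at B3LYP-D3(BJ)/def2-TZVP are 7.6 kcal/mol for the methoxymethyl member and 9.8 kcal/mol for the cyclopropyl member; between the two lies a gap of 2.2 kcal/mol, the methoxymethyl member being the lower.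

Between B3LYP-D3(BJ)/def2-SVP and B3LYP-D3(BJ)/def2-TZVP the two barriers move by +2.3 kcal/mol (the methoxymethyl member) and +2.4 kcal/mol (the cyclopropyl member); the gap between the two, counted as the cyclopropyl member's barrier less the methoxymethyl member's, changes from +2.1 kcal/mol to +2.2 kcal/mol, by 0.1 kcal/mol.

Across 399 counted pairs of 294 reactions in this class, a barrier's move has a median size of 2.2 kcal/mol, a gap's move one of 0.2 kcal/mol, and eight of ten gaps move by no more than 0.6 kcal/mol; taken over the 146 pairs whose gap is called at B3LYP-D3(BJ)/def2-SVP: the same order at B3LYP-D3(BJ)/def2-TZVP in 117, the other order in 1, too close to call in 28; this pair is one of those counted.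

If a further pair of this class is in question, take the gap at B3LYP-D3(BJ)/def2-SVP as the estimate of the gap at B3LYP-D3(BJ)/def2-TZVP, usually to within 0.6 kcal/mol; a single barrier is another matter: its median move, 2.2 kcal/mol, is at least twice the gap's, 0.2 kcal/mol; how true either level is lies outside these numbers.

Here the gap moves by 0.1 kcal/mol, which is within the allowance of 0.6 kcal/mol; the order of the two holds, with the methoxymethyl member the lower at B3LYP-D3(BJ)/def2-SVP as at B3LYP-D3(BJ)/def2-TZVP.

How often such an estimate holds was counted on some computed cases of the class; for further cases it may hold less often.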